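`Cl[C:2]1=[CH:7]C[CH:6]=[CH:1]1.Clc1ccccc1[CH:5]=[O:9]`

Start with the ring of six reacting atoms in which the bonds change: C7, C2, C1, C6, O9 and C5. Here is the step as drawn: `Cl[C:2]1=[CH:7]C[CH:6]=[CH:1]1.Clc1ccccc1[CH:5]=[O:9]>>Clc1ccccc1[C@H:5]1[C@@H:7]2C[C@@H:6]([CH:1]=[C:2]2Cl)[O:9]1`. As drawn, from left to right, this step is a hetero-Diels-Alder reaction of a diene with a heterodienophile. Partner A is `Cl[C:2]1=[CH:7]C[CH:6]=[CH:1]1`, which bears C1, C2, C6 and C7, and partner B is `[O:9]=[CH:5]c1ccccc1Cl`, which bears C5 and O9.

What has to happen in that ring? Two bonds form, C7-C5 and C6-O9. C5-O9 drops to a single bond. C7-C2 drops to a single bond, and so does C1-C6, while C2-C1 rises to a double bond. Now look at what stands around these atoms. A chlorine atom sits on C2, a methylene group links C7 and C6 in a five-membered ring, and C5 carries a hydrogen and a benzene ring with chlorine on the carbon next to the point of attachment.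

Go on to the transition state, which is endo. How long are the new bonds there? The optimised structure has 1.99 Å for C7-C5 and 2.00 Å for C6-O9 at the transition state. For comparison, you find C7-C5 at 1.58 Å at the product end of the path and C6-O9 at 1.46 Å.

How far has each new bond come? A word on terms: the charges are IAO charges and the bond orders are of Wiberg's kind, in the IAO basis, at B3LYP-D3(BJ)/def2-SVP. The bond order of C6-O9 at the transition state, 0.38, is smaller than that of C7-C5, 0.50. C7-C5 has covered 53% of the way to its product bond order at the transition state, and C6-O9 has covered 41% of the way to its product bond order. On average the two forming bonds stand at 47% of their change in bond order, and the calculation reports a synchronicity of 0.87 at the transition state. Among the bonds already present, you read a bond order of 1.36 for C5-O9 at the transition state and a bond order of 1.43 for C2-C1. Where does this point lie between the two ends? The transition state is central, and the path has a single stage.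

Which partner gives electrons? Partner A has given up 0.27 e of charge at the transition state, and partner B has taken up 0.27 e of charge at the transition state. Take one atom of the diene as your example: you find -0.12 e on C6 at the reactant end of the path and 0.02 e on C6 at the transition state.

Now you need energies. Note the convention: what follows is electronic energy at ωB97M-V/def2-TZVP on geometries from B3LYP-D3(BJ)/def2-SVP in the gas phase, with each barrier counted from the separated molecules, wherever nothing else is named. How high is the climb? It comes out as a barrier of 15.7 kcal/mol at ωB97M-V/def2-TZVP//B3LYP-D3(BJ)/def2-SVP in the gas phase, in electronic energy, above the separated molecules. And where does the step end? The step closes with a -13.4 kcal/mol reaction energy at ωB97M-V/def2-TZVP//B3LYP-D3(BJ)/def2-SVP in the gas phase, in electronic energy, between the separate, relaxed molecules of the two sides.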